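How high is the barrier when the aromatic rings of this molecule turn past each other about their joining bond? The structure under study is `c1([c:4]([c:7](-[c:8]2[c:9](ccc[cH:10]2)[C:5]([F:3])(F)[F:11])[n:6]c(n1)C)[NH2:1])Nc1c(Br)cc(OC)cc1OC`. Behind geometries and energies stands a neural network potential, OrbMol v2. At its centre stands a pyrimidine ring with a methyl group between the ring nitrogens. A secondary amine links that ring to a benzene ring bearing bromine and a pair of methoxy groups, and at C7 the pyrimidine ring is bonded through C8 to a further benzene ring. That last link is the bond in question, a single bond joining atoms of the pyrimidine ring and the further benzene ring directly. The motion is the passage of two linked aromatic rings through a common plane. Each ring presents a pair of flanking atoms to the other, and the drawing names them. Around C8-C7, C10 bears a hydrogen, C9 bears a trifluoromethyl group, N6 is bare and C4 bears an amino group. The drawing leaves several matters open. How far from the plane do the rings sit at either end of the passage? Which atoms meet on the way through, and how near do they come? Does the joining bond stretch, or the angle beside it open? Does any group besides the rings turn? Does either end form lie lower in energy? Going through the plane brings C9 past N6 and C10 past C4. The passage with C9 facing C4 was not computed. The shape along this passage runs as follows. The twist of one ring against the other is about 80° in the form it leaves, 7° at the saddle point and about 65° in the form it reaches. The torsion angle C9-C8-C7-C4 measures 174° at the saddle. Where C9 passes N6, the nearest approach is F3···N6 at 2.60 Å, and where C10 passes C4, the nearest approach is H10···H1 at 1.86 Å. C8-C7 passes from 1.50 Å in the form it leaves to 1.50 Å at the saddle and to 1.49 Å in the form it reaches. The angle C10-C8-C7 goes from 118° through 120° in the transition state to 118°. C9-C5 turns as well on the way; the dihedral angle C8-C9-C5-F11 is 79° in the transition structure. The potential imitates ωB97M-V with def2-TZVPD. The energies follow from these same calculations. Energies are gas-phase electronic energy, measured from the starting minimum. The climb from the start to the transition state is a 13.5 kcal/mol barrier. The barrier is that of one initial conformer. The end minus the start is 0.8 kcal/mol, too little to call one the lower.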